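Both reactions start from one and the same molecule, `C=CC[N+](=C)[O-]`, and in both it meets a terminal alkene. The labelled drawing of the first reaction is `C=CC[N+:5](=[CH2:4])[O-:1].COC(OC)[CH:8]=[CH2:2]>>C=CC[N:5]1[CH2:4][CH2:2][C@H:8](C(OC)OC)[O:1]1`. O1 and C4 are the two ends of the unit around N5, and C2 and C8 are the two alkene carbons. Two bonds form, C4-C2 and O1-C8, and a five-membered ring closes through N5. C2-C8 drops to a single bond, and so does C4-N5.

What differs is one group, and it stands on C8: dimethoxymethyl in `[CH2:2]=[CH:8]C(OC)OC`, dimethylcarbamoyl in `[CH2:2]=[CH:8]C(=O)N(C)C`. C8 is itself an atom that receives a new bond, O1-C8. C2, its neighbour, receives the other new bond, C4-C2. A sceptic wants three things settled before saying anything. Does a change on C8 touch the barrier at all? Does it show up in the bond at C8? Does it reach the bond at the neighbouring carbon?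

The barrier has to be known for each member, and for that a convention is needed: unless something else is named, barriers are counted from the separated molecules and given in electronic energy, in the gas phase, at ωB97M-V/def2-TZVP//B3LYP-D3(BJ)/def2-SVP. From the dimethylcarbamoyl member to the dimethoxymethyl member the barrier in electronic energy above the separated molecules at ωB97M-V/def2-TZVP//B3LYP-D3(BJ)/def2-SVP in the gas phase goes up by 4.7 kcal/mol, from 4.9 kcal/mol to 9.6 kcal/mol.

A gap in barriers says nothing yet about the structures at the saddle point. The bond at the carbon that carries the group comes up for inspection: how long is O1-C8 in each optimised structure? O1-C8 at the transition state of the dimethoxymethyl member, 2.19 Å, is shorter than that bond at the transition state of the dimethylcarbamoyl member, 2.27 Å. That is one bond of the two. How long is C4-C2, one atom away from the group's carbon? C4-C2 at the transition state of the dimethoxymethyl member, 2.15 Å, is longer than that bond at the transition state of the dimethylcarbamoyl member, 2.06 Å.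

Distance is one measure, and the share of its change that a bond has made is another. For that second measure, by bond order is meant the Wiberg bond order in the IAO basis, at B3LYP-D3(BJ)/def2-SVP. Set side by side, the two members are about the same in the share of its change in bond order that C4-C2 has made and the share of its change in bond order that O1-C8 has made, all at the transition state. And where on the path do these structures stand? The transition state is early in both members.

What remains to be known is where the step ends. With the five-membered ring closed, the reaction energy in electronic energy between the separate, relaxed molecules of the two sides at ωB97M-V/def2-TZVP//B3LYP-D3(BJ)/def2-SVP in the gas phase for the dimethoxymethyl member, -39.3 kcal/mol, is lower than that for the dimethylcarbamoyl member, -36.8 kcal/mol.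

How far does the gap in barriers hang on the method? Another method gives another pair of barriers, and the barrier in electronic energy above the separated molecules at B3LYP-D3(BJ)/def2-SVP in the gas phase for the dimethylcarbamoyl member, -1.0 kcal/mol, is lower than that for the dimethoxymethyl member, 4.1 kcal/mol.

Does the C4-C2 distance at the transition state go along with the barrier here?

In this pair the lower barrier in electronic energy above the separated molecules at ωB97M-V/def2-TZVP//B3LYP-D3(BJ)/def2-SVP in the gas phase goes with the shorter C4-C2 distance at the transition state.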